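`C/[CH:8]=[N+:3](/C)[O-:9].FC[C:1]#[CH:2]>>C[C@@H:8]1[N:3](C)[O:9][C:1](CF)=[CH:2]1`

`C/[CH:8]=[N+:3](/C)[O-:9].c1coc(C[C:1]#[CH:2])n1>>C[C@@H:8]1[N:3](C)[O:9][C:1](Cc2ncco2)=[CH:2]1`

As drawn, from left to right, either reaction is a 1,3-dipolar cycloaddition of a nitrone to an alkyne.

Both the fluoro member and the oxazol-2-yl member start from the same nitrone. C8 carries a methyl group and a hydrogen, a double bond joins C8 to N3, N3 carries the second methyl group and the formal positive charge, and O9 on N3 carries the formal negative charge. The partner in each is a terminal alkyne: C2 is the end carbon with its hydrogen, C1 the inner carbon, and a methylene group sits on C1. The bond changes are shared. C8-C2 forms and O9-C1 forms, and no bond breaks as drawn. C8-N3 drops to a single bond, and C2-C1 drops to a double bond. The one change is on that methylene: the fluoro member has a fluorine atom there, the oxazol-2-yl member a five-membered ring with one oxygen and one nitrogen, attached through the carbon between those two. So the methylene stands between the changed group and C1, an atom that gains a bond. Each product is a five-membered ring of C8, N3, O9, C1 and C2, with the double bond between C1 and C2, a stereocentre at C8, and the methylene with its group on C1.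

The energies in both media rest on the geometries optimised in the gas phase; a barrier means, for both members, the height above the separated molecules; at 1.0 kcal/mol or less a gap counts as too close to call; every barrier below is an electronic energy at B3LYP-D3(BJ)/def2-SVP.

The fluoro member's barrier stands at 5.8 kcal/mol and the oxazol-2-yl member's at 6.2 kcal/mol in the gas phase: 0.4 kcal/mol apart, and so too close to call.

In a conductor-like polarizable continuum model of acetonitrile one finds a barrier of 10.0 kcal/mol for the fluoro member and of 11.1 kcal/mol for the oxazol-2-yl member; the fluoro member's is the lower by 1.1 kcal/mol.

The fluoro member's barrier moves by +4.2 kcal/mol from the gas phase to the conductor-like model of acetonitrile, the oxazol-2-yl member's by +4.9 kcal/mol; with its sign, as the oxazol-2-yl member's barrier less the fluoro member's, the gap reads +0.4 kcal/mol and then +1.1 kcal/mol: a move of 0.7 kcal/mol.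

Among 266 counted pairs that 274 reactions of the class form, barriers move by 4.0 kcal/mol in the median, gaps by 0.4 kcal/mol, each taken without its sign; in eight of ten pairs the gap moves by 0.8 kcal/mol at most; where the gap is called in the gas phase, in 183 pairs, the order holds in the conductor-like model of acetonitrile in 162, turns in 1 and is too close to call in 20; this pair is among those counted.

Turning to a further pair of the class, the gap in the gas phase carries over to the conductor-like model of acetonitrile as it is, within 0.8 kcal/mol in eight cases of ten; a single barrier is another matter: its median move, 4.0 kcal/mol, is at least twice the gap's, 0.4 kcal/mol; how true the continuum model is lies outside these numbers.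

This pair's gap moves by 0.7 kcal/mol, within the 0.8 kcal/mol that eight of ten keep; in the gas phase the two are too close to call; in the conductor-like model of acetonitrile the fluoro member has the lower barrier.

How often such an estimate holds was counted on some computed cases of the class; for further cases it may hold less often.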